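The methyl member: `COC(=O)[N-:9][N+:4](C)=[CH2:1].C[CH:2]=[CH2:3]>>COC(=O)[N:9]1[N:4](C)[CH2:1][C@@H:2](C)[CH2:3]1`. The methylseleno member: `COC(=O)[N-:9][N+:4](C)=[CH2:1].C[Se][CH:2]=[CH2:3]>>COC(=O)[N:9]1[N:4](C)[CH2:1][C@@H:2]([Se]C)[CH2:3]1`. One class holds both reactions shown: taken from left to right as drawn, either one is a 1,3-dipolar cycloaddition of an azomethine imine to an alkene.

One group is swapped: the methyl group on C2 of the methyl member is a methylseleno group in the methylseleno member. On the left-hand side of each reaction stand two molecules. One is the azomethine imine: N9 carries the negative charge and a methoxycarbonyl group, N4 carries the positive charge and a methyl group, and C1 is a methylene end double-bonded to N4. The other is the alkene, with C2 double-bonded to C3, a methylene end. On the right-hand side stands one neutral molecule with a five-membered ring. Its ring atoms run N9, N4, C1, C2, C3. Two new bonds form, C1-C2 and N9-C3. No atoms part company: C1-N4 drops to a single bond, C2-C3 drops to a single bond, and both formal charges are gone. The changed group sits directly on C2, an atom whose bonds change: on the left-hand side on an alkene carbon, on the right-hand side on the ring carbon between C1 and C3. In the methylseleno member selenium is bonded to C2, and the group's methyl carbon to selenium.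

The four numbers rest on the structures optimised at B3LYP-D3(BJ)/def2-SVP, on which the harmonic frequencies are computed at the same level; either member's reaction energy is a difference between the separate, relaxed molecules of the two sides: right-hand side less left-hand side; the four reaction energies are computed at B3LYP-D3(BJ)/def2-SVP for the gas phase; a difference of 1.0 kcal/mol or less is too close to call; above that, the lower reaction energy is the more negative or less positive one; in the free energies the temperature is 298.15 K and each molecule is an ideal gas at 1 atm; two molecules end as one in both reactions: translation and rotation are given up for vibration, a loss of entropy that the free energy counts and the electronic energy does not. In electronic energy the reaction energy of the methyl member is -49.7 kcal/mol and that of the methylseleno member -48.3 kcal/mol: a difference of 1.4 kcal/mol, and the methyl member lies lower. Taken in free energy, the reaction energy is -31.3 kcal/mol in the methyl member's case and -30.8 kcal/mol in the methylseleno member's; the two differ by 0.5 kcal/mol: too close to call. The difference, the methylseleno member's reaction energy less the methyl member's, is what a formal exchange would cost or give: the methylseleno member's reaction forwards together with the methyl member's backwards. As the kind of energy changes, the methyl member's reaction energy shifts by +18.4 kcal/mol, the methylseleno member's by +17.5 kcal/mol; that takes the difference from +1.4 kcal/mol to +0.5 kcal/mol: a change of 0.9 kcal/mol. For this class the count runs over 288 pairs, which draw on 303 reactions: by size, reaction energies shift by 18.9 kcal/mol in the median and differences change by 0.5 kcal/mol; eight in ten differences change by no more than 0.9 kcal/mol; a lower member is named in electronic energy in 200 pairs; in free energy that member stays lower in 175, gives way in none, and the call is too close in 25; this pair is one of the pairs counted for the class. If a further pair from the class is to be judged, take the difference in free energy to be its value in electronic energy: within 0.9 kcal/mol of that value eight times out of ten; the lower member stays the lower in 175 of 200 pairs that can be ranked; a difference changes by 0.5 kcal/mol in the median, a reaction energy on its own shifts by 18.9 kcal/mol: at least twice as much; the accuracy of the harmonic treatment is not what these counts test. This pair: a change of 0.9 kcal/mol in the difference, within the 0.9 kcal/mol that covers eight pairs in ten; and a ranking is possible in electronic energy (the methyl member lower) but not in free energy.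

How often such an estimate holds was counted on some computed cases of the class; for further cases it may hold less often.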